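What could the forecaster see, and what could it not? It could see two drawn structures and the bonds that change between them; it could not see a single energy, distance or bond order. The step as drawn is `C[S:9][O:8][C:3]1([C:2]#[C:4]CC#N)CCC1>>C[S@@:9](=[O:8])[C:4](CC#N)=[C:2]=[C:3]1CCC1`. The step drawn here, read from left to right, is a [2,3]-sigmatropic rearrangement of a propargylic sulfenate to an allenyl sulfoxide.

What do the drawings themselves settle? On the left, S9 carries a methyl group and is bonded to O8. O8 is bonded to C3, a carbon of a four-membered ring. C3 also carries the triple bond C2-C4, and C4 bears the cyanomethyl group. On the right, S9 is bonded to C4 and O8 is bonded to S9 alone, while C3, C2 and C4 stand as the allene. So C4-S9 forms and C3-O8 breaks. The drawings stop there: they give neither heights nor distances.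

The forecaster pictured S9 swinging across the triple bond toward C4 as O8 left C3. It pictured S9, O8, C3, C2 and C4 in a ring at the transition state. The forecaster thought that the alkyl substitution at C3 should ease the loss of oxygen. It expected a strong drive toward the sulfoxide and a well-organised cyclic transition state, and it reasoned that these should make the shift easy. From this the forecaster inferred a figure for the barrier. The forecaster expected C3-O8 to be stretched past its normal length at the transition state without being severed. It expected C4-S9 to be the longer of the two, since sulfur is a large atom. The forecaster judged bond making and breaking to be balanced, and it concluded that the transition state would be central.

Testing this requires four answers: the height of the barrier, the two lengths and the position of the saddle point. A prior question comes ahead of them. Does anything stand between the two ends of the path? The path runs in one stage, and the saddle point has a single imaginary frequency of 321i cm-1.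

How high, then, is the climb? A height means little until its terms are fixed: unless something else is named, an energy here is an electronic energy at ωB97M-V/def2-TZVP on geometries from B3LYP-D3(BJ)/def2-SVP in the gas phase and a barrier is counted from the reactant at its lowest located minimum. On those terms the calculation arrives at a barrier of 19.1 kcal/mol in electronic energy above the reactant at its lowest located minimum at ωB97M-V/def2-TZVP//B3LYP-D3(BJ)/def2-SVP in the gas phase. The blind forecast of 21.0 kcal/mol for the barrier in electronic energy above the reactant at its lowest located minimum at ωB97M-V/def2-TZVP//B3LYP-D3(BJ)/def2-SVP in the gas phase proved 1.9 kcal/mol too high, which counts as a hit. The energy balance of the step comes to a reaction energy of -1.5 kcal/mol in electronic energy between the reactant and the product, each at its lowest located minimum at ωB97M-V/def2-TZVP//B3LYP-D3(BJ)/def2-SVP in the gas phase. At this level, the drive toward the sulfoxide is weaker than the forecaster expected.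

Now the geometry, with the breaking bond taken up here. The optimised structures have a C3-O8 distance of 1.42 Å at the reactant end of the path and a C3-O8 distance of 1.84 Å at the transition state. The forecast of 2.05 Å for C3-O8 proved 0.21 Å too long.

How close has sulfur come to its new partner? The saddle point has a C4-S9 distance of 2.16 Å, on the way to a C4-S9 distance of 1.87 Å at the product end of the path. The blind forecast of 2.45 Å for C4-S9 at the transition state proved 0.29 Å too long.

Distances still leave the bonding itself open, and here bond orders are Wiberg bond orders in the IAO basis and charges are IAO charges, at B3LYP-D3(BJ)/def2-SVP. The two bonds named in the drawing stand at a C4-S9 bond order of 0.50 at the transition state and a C3-O8 bond order of 0.48. The remaining links of the ring show a C2-C3 bond order of 1.35, an O8-S9 bond order of 1.09 and a C4-C2 bond order of 2.22.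

Where does the charge sit? For sulfur the calculation has S9 with a charge of 0.33 e at the reactant end of the path and S9 with a charge of 0.74 e at the transition state. For oxygen it has O8 with a charge of -0.50 e at the reactant end of the path and O8 with a charge of -0.67 e at the transition state.

Which motion carries the molecule over the saddle point? C3-O8 makes up 81% of the stretching of the two forming and breaking bonds in the imaginary mode, and C4-S9 makes up 19% of the stretching of the two forming and breaking bonds in the imaginary mode.

One question remains: where on the path does the saddle point stand? C4-S9 has covered 64% of the way to its product bond order at the transition state, and C3-O8 has covered 49% of the way to its product bond order. The two forming and breaking bonds have made 57% of their change in bond order on average. The blind forecast that the transition state would be central holds: the saddle point is central.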